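`CC[C:6]#[N+:8][CH-:5]/[C:3](C)=[N:2]/c1ccc(C#N)cc1`

The bonds to make and break run among N2, C3, C5, N8 and C6 in `CC[C:6]#[N+:8][CH-:5]/[C:3](C)=[N:2]/c1ccc(C#N)cc1>>CC[c:6]1[n:8][cH:5][c:3](C)[n:2]1-c1ccc(C#N)cc1`. As drawn, from left to right, this step is a ring closure of a C-imidoyl nitrile ylide to an imidazole. The reactant is an open chain in which these five atoms stand in the sequence N2, C3, C5, N8, C6. C6 is the nitrile carbon: it carries the ethyl group and is joined to N8 by a triple bond. N8 bears the formal positive charge. C5, a carbon with one hydrogen, bears the formal negative charge and links N8 to C3. C3 carries a methyl group and a double bond to N2. N2 is the imine nitrogen, and its substituent is a para-cyanophenyl ring, with the cyano group opposite N2 on the benzene ring. The two ends of the chain are thus C6 and N2, and C6-N2 is the new bond that joins them. It closes a five-membered ring, the imidazole of the product `CC[c:6]1[n:8][cH:5][c:3](C)[n:2]1-c1ccc(C#N)cc1`. Drawn with localised bonds, that ring has C6-N8 as a double bond in place of the triple bond. C3-N2 drops to a single bond, and C5-C3 gains double-bond character. The product is neutral, with both formal charges gone. C6, with its ethyl group, now stands between the two ring nitrogens, and N2 is a ring nitrogen bearing the para-cyanophenyl ring. Gas phase, electronic energies, barriers from the reactant at its lowest located minimum; the geometries come from B3LYP-D3(BJ)/def2-SVP. This step's barrier is 1.3 kcal/mol at B3LYP-D3(BJ)/def2-SVP and 1.5 kcal/mol at B3LYP-D3(BJ)/def2-TZVP: it moves by +0.2 kcal/mol. Among the 77 steps of its class computed alike the median move is +0.3 kcal/mol; between -0.1 kcal/mol and +0.8 kcal/mol lie eight of ten: this step lies inside that span. At +0.3 kcal/mol the class's median move adds little, so the allowance matters most; for a next step computed alike expect the barrier at B3LYP-D3(BJ)/def2-TZVP within 0.5 kcal/mol of its barrier at B3LYP-D3(BJ)/def2-SVP plus the class's median: in eight of ten cases or more a counted step stayed within the allowance. The bare distance between this step's two barriers is 0.2 kcal/mol; the median puts the sum at 1.6 kcal/mol, a distance of 0.1 kcal/mol: within the allowance. This step does not belong to the 77 steps counted.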